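The forecaster had before it the structures of both molecules, the bonds that change, the level of theory and the medium, and it had no number of the calculation. The reaction as drawn is `C[C:4]#[N:3].C[C:6]1([OH:5])C[CH:7]1N>>C/[C:4](=[N:3]/[H])[CH:7](N)C[C:6](C)=[O:5]`. Here partner A is `C[C:6]1([OH:5])C[CH:7]1N`, which bears H5, O5, C6 and C7, and partner B is `C[C:4]#[N:3]`, which bears N3 and C4. Partner A is a three-membered carbon ring. C6 carries a methyl group and the hydroxyl group of O5, C7 carries an amino group, and the third ring atom is a methylene carbon. Partner B carries a methyl group on the nitrile carbon C4, and N3 stands at the end of the triple bond. On going to the product, C6-C7 breaks, C7-C4 forms, O5-H5 breaks and H5-N3 forms. C6-O5 rises to a double bond, and C4-N3 is drawn as a double bond in the product. The reacting atoms O5, H5, N3, C4, C7 and C6 make a ring of six atoms at the transition state.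

The forecaster pictured the step as an ene-like transfer in which O5-H5 played the part of the usual carbon-hydrogen bond. The forecaster reasoned that the nitrile was a poor acceptor with a linear pi system that was hard to bend. The forecaster reasoned that the proton had to move from a weakly acidic hydroxyl to a weakly basic nitrile nitrogen with no catalyst present. From both points the barrier was expected to stand above that of a typical ene reaction. Opening the three-membered ring should bring it down from what an analogue with no such ring would need. The forecaster expected the C7-C4 distance to stay long at the transition state. The proton should sit roughly midway between O5 and N3. The forecaster argued that the energy released on ring opening and on the change from alcohol to ketone would balance the poor acceptor, and that the transition state would sit central on the path.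

Now the calculation. The path runs in one stage, and its saddle point has a single imaginary frequency of 1148i cm-1. For the energies, what follows is electronic energy at M06-2X/def2-TZVP on geometries from B3LYP-D3(BJ)/def2-SVP in the gas phase wherever nothing else is named, with each barrier counted from the complex of the two partners. The path carries a -15.6 kcal/mol reaction energy in electronic energy between the minima at the two ends of the path at M06-2X/def2-TZVP//B3LYP-D3(BJ)/def2-SVP in the gas phase. With the saddle point and the minima on both sides kept as optimised at B3LYP-D3(BJ)/def2-SVP, the barrier in electronic energy above the complex of the two partners in the gas phase comes to 43.2 kcal/mol at B3LYP-D3(BJ)/def2-SVP, 48.9 kcal/mol at ωB97M-V/def2-TZVP and 48.9 kcal/mol at M06-2X/def2-TZVP. The blind forecast of 36.0 kcal/mol for the barrier in electronic energy above the complex of the two partners at M06-2X/def2-TZVP//B3LYP-D3(BJ)/def2-SVP in the gas phase came out 12.9 kcal/mol too low.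

The cost of the climb can be viewed partner by partner. The electronic distortion energy of partner B at B3LYP-D3(BJ)/def2-SVP in the gas phase, 12.6 kcal/mol, is smaller than that of partner A, 62.9 kcal/mol. The saddle point also holds an electronic interaction energy of -42.6 kcal/mol between the two distorted partners at the transition state at B3LYP-D3(BJ)/def2-SVP in the gas phase. The frontier orbitals of the two partners offer two pairings. The calculation places the HOMO of partner A at -6.0 eV at B3LYP-D3(BJ)/def2-SVP and the LUMO of partner B at 0.8 eV at B3LYP-D3(BJ)/def2-SVP, and for the opposite pairing the HOMO of partner B at -9.0 eV at B3LYP-D3(BJ)/def2-SVP and the LUMO of partner A at 1.2 eV at B3LYP-D3(BJ)/def2-SVP. On these levels, the gap from the HOMO of partner B to the LUMO of partner A at B3LYP-D3(BJ)/def2-SVP, 10.2 eV, is larger than the gap from the HOMO of partner A to the LUMO of partner B at B3LYP-D3(BJ)/def2-SVP, 6.8 eV.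

The geometry comes next, beginning with the bond that joins the partners. The optimised path sets C7-C4 measuring 1.54 Å at the product end of the path beside C7-C4 measuring 2.25 Å at the transition state. The forecast of 2.15 Å for C7-C4 came out 0.10 Å too short, which counts as a hit.

The next question is the proton on its way to N3. Here the path has H5-N3 measuring 1.03 Å at the product end of the path and H5-N3 measuring 1.24 Å at the transition state. The forecast of 1.32 Å for H5-N3 came out 0.08 Å too long, which counts as a hit.

The two bonds that break remain to be measured. The ring bond shows C6-C7 measuring 1.52 Å at the reactant end of the path and C6-C7 measuring 1.95 Å at the transition state. The hydroxyl bond shows O5-H5 measuring 0.98 Å at the reactant end of the path and O5-H5 measuring 1.23 Å at the transition state.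

What remains is how far each bond has come at the saddle point, and for that bond orders are Wiberg bond orders in the IAO basis, at B3LYP-D3(BJ)/def2-SVP. The bond order of C7-C4 at the transition state, 0.33, is smaller than that of H5-N3, 0.49, and the bond order of C6-C7 at the transition state, 0.42, and that of O5-H5, 0.39, are about the same. The two bonds that keep their atoms joined throughout stand at a bond order of 1.35 for C6-O5 at the transition state and a bond order of 2.40 for C4-N3. The imaginary mode gives a second view of the same point. There O5-H5 makes up 53% of the stretching of the four forming and breaking bonds in the imaginary mode, and H5-N3 makes up 45% of the stretching of the four forming and breaking bonds in the imaginary mode. For the new carbon-carbon bond, C7-C4 has covered 35% of the way to its product bond order at the transition state. For the other three, H5-N3 has covered 52% of the way to its product bond order, C6-C7 has covered 55% of the way to its product bond order and O5-H5 has covered 51% of the way to its product bond order. H5-N3, C6-C7 and O5-H5 are about equally far along at the transition state. The four forming and breaking bonds have made 48% of their change in bond order on average at the transition state, and the step has a synchronicity of 0.91 at the transition state. The blind forecast that the transition state would be central holds: the transition state is central.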